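Let us begin with what the drawing gives us. We have a five-membered ring of one carbon and four nitrogens, `C[c:1]1[n:7][n:3][n:4](-c2ccc(Cl)cc2)[n:6]1`, and beside it `C[c:1]1[n:7][n:3][n:4](-c2ccccc2Cl)[n:6]1`. C1 carries the methyl group and N4 carries the aryl ring. We write the step out as `C[c:1]1[n:7][n:3][n:4](-c2ccc(Cl)cc2)[n:6]1>>C[C:1]#[N+:6][N-:4]c1ccc(Cl)cc1.[N:7]#[N:3]`. C1-N7 breaks and N4-N3 breaks. N3 and N7 leave as dinitrogen, and C1, N6 and N4 remain as the open chain of `CC#[N+][N-]c1ccc(Cl)cc1`. The aryl ring sits on an atom that loses a bond.

The one change we make lies on that ring. In the 2-chlorophenyl member the chlorine stands on the ring carbon next to the one bonded to N4. In the 4-chlorophenyl member it stands on the ring carbon opposite that one.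

What does this do to the barrier? The forecaster reasoned that chlorine would act much the same from both positions. It expected the ortho chlorine to twist the aryl ring out of line in the reactant and to leave that reactant a little less stable. It reasoned that the ring should then swing toward the forming chain and regain conjugation on the way to the transition state. The forecaster expected the pull of the nearby chlorine on N4 to help that atom carry its building negative charge. The forecaster judged these effects small because the chlorine stands remote from the breaking bonds. It concluded that the two barriers would be about the same and that the 2-chlorophenyl member would have the lower one by a small gap.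

What follows is electronic energy at ωB97M-V/def2-TZVP on geometries from B3LYP-D3(BJ)/def2-SVP in the gas phase wherever nothing else is named, with each barrier counted from the minimum at the reactant end of the path. On the ordering of the pair, the blind forecast that the two barriers would come out about the same does not hold: the barrier in electronic energy above the minimum at the reactant end of the path at ωB97M-V/def2-TZVP//B3LYP-D3(BJ)/def2-SVP in the gas phase for the 4-chlorophenyl member, 46.3 kcal/mol, is higher than that for the 2-chlorophenyl member, 44.7 kcal/mol. As for the size of the difference, the blind forecast of 0.5 kcal/mol for the gap between the two barriers in electronic energy above the minimum at the reactant end of the path at ωB97M-V/def2-TZVP//B3LYP-D3(BJ)/def2-SVP in the gas phase came out 1.1 kcal/mol too small. Side by side in the calculation, the barrier in electronic energy above the minimum at the reactant end of the path at ωB97M-V/def2-TZVP//B3LYP-D3(BJ)/def2-SVP in the gas phase of the 4-chlorophenyl member lies 1.6 kcal/mol above that of the 2-chlorophenyl member.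

Now we go to the board with the two transition states. By bond order is meant the Wiberg bond order in the IAO basis, at B3LYP-D3(BJ)/def2-SVP. We ask about N4-N3, the bond at the atom bearing the aryl ring, and then about C1-N7. The two members are about the same in the mean share of their change in bond order that the two breaking bonds have made, the share of its change in bond order that C1-N7 has made, the share of its change in bond order that N4-N3 has made and the synchronicity, all at the transition state. On the position along the path, the transition state is late in both members.

The step ends at the open chain and dinitrogen, and there the reaction energy in electronic energy between the minima at the two ends of the path at ωB97M-V/def2-TZVP//B3LYP-D3(BJ)/def2-SVP in the gas phase for the 4-chlorophenyl member, 19.8 kcal/mol, is higher than that for the 2-chlorophenyl member, 18.1 kcal/mol. Finally, the calculation also has a barrier for the 2-chlorophenyl member of 35.5 kcal/mol in electronic energy above the minimum at the reactant end of the path at B3LYP-D3(BJ)/def2-SVP in the gas phase, and next to it a barrier for the 4-chlorophenyl member of 38.7 kcal/mol in electronic energy above the minimum at the reactant end of the path at B3LYP-D3(BJ)/def2-SVP in the gas phase.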